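Let us begin with what sits on the reacting atoms. We draw `CC[N+:8](=[CH2:5])[O-:2]` on the left of the board. C5 carries two hydrogens and no other group, N8 carries the ethyl group and the formal positive charge, and O2 is the formally negative end. Beside it we draw `COC(=O)C[C:4]#[CH:1]`. C1 is the terminal carbon and holds one hydrogen. C4 holds a methylene group, and that methylene leads on to the ester group. The two ends of the first molecule must find the two ends of the triple bond, and we can pair them in two ways.

We call the first way the substituted carbon at carbon path, and we write it as `CC[N+:8](=[CH2:5])[O-:2].COC(=O)C[C:4]#[CH:1]>>CC[N:8]1[CH2:5][C:4](CC(=O)OC)=[CH:1][O:2]1`. Here C5-C4 forms and O2-C1 forms. The second way is the substituted carbon at oxygen path, written as `CC[N+:8](=[CH2:5])[O-:2].COC(=O)C[C:4]#[CH:1]>>CC[N:8]1[CH2:5][CH:1]=[C:4](CC(=O)OC)[O:2]1`. Here C5-C1 forms and O2-C4 forms. Two bonds form on each path, and on each path C5-N8 drops to a single bond and C1-C4 drops from a triple to a double bond. The products `CCN1CC(CC(=O)OC)=CO1` and `CCN1CC=C(CC(=O)OC)O1` each hold a ring of five atoms, and they differ in where the side chain with the ester stands.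

Which pairing should come first from the drawings alone? The forecaster reasoned that the methylene would cut the ester off from the triple bond, and that the alkyne would behave as a plain monosubstituted one. The forecaster expected that the bond from C5 would be the more developed of the two, and that it should go to C1, the end with only a hydrogen. The forecaster thought that O2, with the longer bond, could tolerate C4. The forecaster reasoned that the substituent would also favour the orbital match between C5 and C1. The forecaster judged that the bare C5 and the insulated ester would keep the preference in check. The forecaster expected that the path forming C5-C1 and O2-C4 would have the lower barrier.

Read every energy as electronic energy at ωB97M-V/def2-TZVP on geometries from B3LYP-D3(BJ)/def2-SVP in the gas phase unless the sentence names something else, and every barrier as measured from the separated molecules. The blind forecast that the substituted carbon at oxygen path would have the lower barrier holds: the barrier in electronic energy above the separated molecules at ωB97M-V/def2-TZVP//B3LYP-D3(BJ)/def2-SVP in the gas phase on the substituted carbon at oxygen path, 8.6 kcal/mol, is lower than that on the substituted carbon at carbon path, 11.4 kcal/mol. As for the gap itself, the blind forecast of 2.0 kcal/mol for the gap by which the substituted carbon at oxygen path would lie below the other, both barriers taken in electronic energy above the separated molecules at ωB97M-V/def2-TZVP//B3LYP-D3(BJ)/def2-SVP in the gas phase, came out 0.8 kcal/mol too small, which counts as a hit.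

Now we walk each path up to its saddle point, where the reacting atoms form a ring of five atoms. The bond orders are of Wiberg's kind, in the IAO basis and the charges are IAO charges, at B3LYP-D3(BJ)/def2-SVP. We take the substituted carbon at carbon path to begin with. The optimised structure has C5-C4 at 2.19 Å and O2-C1 at 2.10 Å at the transition state of the substituted carbon at carbon path. At the transition state of the substituted carbon at carbon path, C5-C4 and O2-C1 are about equally far along. We turn to the substituted carbon at oxygen path, and there the optimised structure has C5-C1 at 2.16 Å and O2-C4 at 2.16 Å at the transition state of the substituted carbon at oxygen path. For the position of these saddle points along the way, the transition state is early in both paths.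

We set the two paths side by side from their common zero. In the calculation, the barrier in electronic energy above the separated molecules at ωB97M-V/def2-TZVP//B3LYP-D3(BJ)/def2-SVP in the gas phase of the substituted carbon at oxygen path lies 2.8 kcal/mol below that of the substituted carbon at carbon path. The substituted carbon at oxygen path is favoured over the substituted carbon at carbon path, of the paths computed.

What sets the two saddle points apart? We look at the atoms of the first molecule. The charge on C5 at the transition state of the substituted carbon at carbon path, -0.19 e, and that at the transition state of the substituted carbon at oxygen path, -0.18 e, are about the same. At the oxygen end, the charge on O2 at the transition state of the substituted carbon at oxygen path, -0.46 e, is more negative than that at the transition state of the substituted carbon at carbon path, -0.43 e. Then we look at the two carbons of the triple bond. The calculation places -0.09 e on C4 at the transition state of the substituted carbon at carbon path and -0.16 e on C1. The same two atoms show -0.26 e on C1 at the transition state of the substituted carbon at oxygen path and 0.03 e on C4.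

Beyond the saddle points lie the two products on the board. The reaction energy in electronic energy between the separate, relaxed molecules of the two sides at ωB97M-V/def2-TZVP//B3LYP-D3(BJ)/def2-SVP in the gas phase on the substituted carbon at carbon path, -52.0 kcal/mol, is higher than that on the substituted carbon at oxygen path, -54.2 kcal/mol. Finally, the barrier in electronic energy above the separated molecules at B3LYP-D3(BJ)/def2-SVP in the gas phase on the substituted carbon at oxygen path, 3.0 kcal/mol, is lower than that on the substituted carbon at carbon path, 5.9 kcal/mol.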